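Start with what the drawing of the reactant, `N#C[C@H:1]1[C:8](=O)[CH:2]=[C:6]1OC(F)(F)F`, commits us to. The four-membered ring runs C1, C8, C2, C6. C1 carries the cyano group and one hydrogen, C8 is the carbonyl carbon, C2 carries one hydrogen, and C6 carries the trifluoromethoxy group. C2 and C6 share the double bond of the ring. Which bonds have to change? The labelled reaction is `N#C[C@H:1]1[C:8](=O)[CH:2]=[C:6]1OC(F)(F)F>>N#C/[CH:1]=[C:6](\OC(F)(F)F)[CH:2]=[C:8]=O`. The one bond that breaks is C8-C1. C8-C2 rises to a double bond, C6-C1 rises to a double bond, and C2-C6 drops to a single bond. C8 ends as the central carbon of a ketene.

Where, then, is the fork, if both paths change the same bonds? It lies in the geometry of the new C6-C1 double bond. The Z-alkene path ends in `N#C/[CH:1]=[C:6](/[CH:2]=[C:8]=O)OC(F)(F)F`, with the cyano group cis to the trifluoromethoxy group across C6-C1. The E-alkene path ends in `N#C/C=C(\C=C=O)OC(F)(F)F`, with the cyano group cis to the ketene chain.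

What can be said of these two paths with no energy in hand? A blind forecast was made from the structures alone. The forecaster pictured a conrotatory opening with two senses of rotation at C1. It reasoned that the cyano group would turn inward toward the ketene chain on the E-alkene path and outward on the Z-alkene path. The forecaster thought that the empty orbital of the cyano group would lie too high for strong inward stabilisation. It argued that closed-shell repulsion with the filled breaking-bond orbital would offset what stabilisation remained. An outward cyano group should also stay clear of the ketene and its oxygen as the ring flattens. The forecaster judged that the trifluoromethoxy group would act on both paths almost equally, and that its contact with an outward cyano group would be small at the transition state. The forecaster expected that the Z-alkene path would have the lower barrier. It reasoned that the cyano group would lie near the crossover between the two preferences, and that this would keep the two barriers close.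

Unless something else is named, an energy here is an electronic energy at ωB97M-V/def2-TZVP on geometries from B3LYP-D3(BJ)/def2-SVP in the gas phase, and a barrier is counted from the reactant at its lowest located minimum. How high are the two barriers? The blind forecast that the Z-alkene path would have the lower barrier holds: the barrier in electronic energy above the reactant at its lowest located minimum at ωB97M-V/def2-TZVP//B3LYP-D3(BJ)/def2-SVP in the gas phase on the E-alkene path, 21.4 kcal/mol, is higher than that on the Z-alkene path, 19.4 kcal/mol. The blind forecast of 2.0 kcal/mol for the gap by which the Z-alkene path would lie below the other, both barriers taken in electronic energy above the reactant at its lowest located minimum at ωB97M-V/def2-TZVP//B3LYP-D3(BJ)/def2-SVP in the gas phase, came out exactly right, which counts as a hit.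

Put as a statement about the two paths, the Z-alkene path is favoured over the E-alkene path, of the paths computed, and the barrier in electronic energy above the reactant at its lowest located minimum at ωB97M-V/def2-TZVP//B3LYP-D3(BJ)/def2-SVP in the gas phase of the E-alkene path lies 2.0 kcal/mol above that of the Z-alkene path.

Two things remain to ask about the saddle points: their place on the path, and the charges on the two atoms of the breaking bond. For the charges, the charges are IAO charges and the bond orders are of Wiberg's kind, in the IAO basis, at B3LYP-D3(BJ)/def2-SVP. As for position, the transition state is central in both paths. Turning to the ends of the bond that breaks, the two paths are about the same in the charge on C8 and the charge on C1, all at the transition state.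

How do the two products stand against the reactant? The reaction energy in electronic energy between the separate, relaxed molecules of the two sides at ωB97M-V/def2-TZVP//B3LYP-D3(BJ)/def2-SVP in the gas phase on the Z-alkene path, -3.8 kcal/mol, is higher than that on the E-alkene path, -6.7 kcal/mol.

A sceptic's remaining question is how much of the gap hangs on the method used for the energies. With the method that supplied the geometries, the barrier in electronic energy above the reactant at its lowest located minimum at B3LYP-D3(BJ)/def2-SVP in the gas phase on the E-alkene path, 18.2 kcal/mol, is higher than that on the Z-alkene path, 15.3 kcal/mol.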